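`Cl[c:5]1o[cH:7][cH:1][cH:6]1.O=C/[CH:8]=[CH:9]/Cl`

Two bonds have to be made: C5-C8 forms and C7-C9 forms. No bond between the labelled atoms breaks outright. C5 is the chlorine-bearing ring carbon next to the oxygen of `Cl[c:5]1o[cH:7][cH:1][cH:6]1`, and C7 is the unsubstituted carbon on the other side of that oxygen. C8 carries the aldehyde group of `O=C/[CH:8]=[CH:9]/Cl`, and C9 carries its chlorine. In the drawn structures C5-C6 drops to a single bond, C1-C7 drops to a single bond, and C8-C9 drops to a single bond, while C6-C1 rises to a double bond. The product `O=C[C@H:8]1[C@@:5]2(Cl)O[C@H:7]([CH:1]=[CH:6]2)[C@@H:9]1Cl` is an oxygen-bridged bicycle that keeps both chlorines and the aldehyde group.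

At the saddle point the reacting atoms form a ring of six atoms, in the exo arrangement with the s-cis form of the aldehyde partner. The saddle point and the minima on both sides were optimised at B3LYP-D3(BJ)/def2-SVP; every other level named below is a single point on those geometries. How high is the barrier at each level? What reaction energy goes with it? By how much does each level differ from the geometry's own?

A convention is needed at this point: unless something else is named, an energy here is an electronic energy at B3LYP-D3(BJ)/def2-SVP in the gas phase, and a barrier is counted from the separated molecules. For the barriers, on the geometries optimised at B3LYP-D3(BJ)/def2-SVP, the saddle point's and those of the minima on both sides, the barrier in electronic energy above the separated molecules in the gas phase comes to 15.9 kcal/mol at B3LYP-D3(BJ)/def2-SVP, 25.6 kcal/mol at B3LYP/def2-SVP, 15.7 kcal/mol at B3LYP-D3(BJ)/6-31G(d), 18.0 kcal/mol at M06-2X/6-311+G(d,p), 13.0 kcal/mol at PBE0-D3(BJ)/def2-SVP and 23.7 kcal/mol at ωB97X-D/def2-TZVP.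

The reaction energies are a separate matter. The geometry's own level yields a -10.3 kcal/mol reaction energy in electronic energy between the separate, relaxed molecules of the two sides at B3LYP-D3(BJ)/def2-SVP in the gas phase. Next comes a -0.6 kcal/mol reaction energy in electronic energy between the separate, relaxed molecules of the two sides at B3LYP/def2-SVP//B3LYP-D3(BJ)/def2-SVP in the gas phase. The other basis set with the same dispersion-corrected functional returns a -12.0 kcal/mol reaction energy in electronic energy between the separate, relaxed molecules of the two sides at B3LYP-D3(BJ)/6-31G(d)//B3LYP-D3(BJ)/def2-SVP in the gas phase. Then there is a -14.9 kcal/mol reaction energy in electronic energy between the separate, relaxed molecules of the two sides at M06-2X/6-311+G(d,p)//B3LYP-D3(BJ)/def2-SVP in the gas phase. The calculation also has a -18.7 kcal/mol reaction energy in electronic energy between the separate, relaxed molecules of the two sides at PBE0-D3(BJ)/def2-SVP//B3LYP-D3(BJ)/def2-SVP in the gas phase. The series closes with a -9.8 kcal/mol reaction energy in electronic energy between the separate, relaxed molecules of the two sides at ωB97X-D/def2-TZVP//B3LYP-D3(BJ)/def2-SVP in the gas phase.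

The shifts of the barrier against the geometry's own level are taken in the same order. As for the dispersion term, at B3LYP-D3(BJ)/def2-SVP, in electronic energy, the D3(BJ) dispersion term lowers the barrier, counted from the separated molecules, by 9.7 kcal/mol. In electronic energy in the gas phase, the change from B3LYP-D3(BJ)/def2-SVP to B3LYP-D3(BJ)/6-31G(d)//B3LYP-D3(BJ)/def2-SVP moves the barrier, counted from the separated molecules, by 0.2 kcal/mol, which counts as about the same. In electronic energy in the gas phase, the change from B3LYP-D3(BJ)/def2-SVP to M06-2X/6-311+G(d,p)//B3LYP-D3(BJ)/def2-SVP raises the barrier, counted from the separated molecules, by 2.1 kcal/mol. In electronic energy in the gas phase, the change from B3LYP-D3(BJ)/def2-SVP to PBE0-D3(BJ)/def2-SVP//B3LYP-D3(BJ)/def2-SVP lowers the barrier, counted from the separated molecules, by 2.9 kcal/mol. In electronic energy in the gas phase, the change from B3LYP-D3(BJ)/def2-SVP to ωB97X-D/def2-TZVP//B3LYP-D3(BJ)/def2-SVP raises the barrier, counted from the separated molecules, by 7.9 kcal/mol.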